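Trust nothing but the drawing to begin with. One reactant is `[CH:2]#[C:5]c1cc(F)cc(F)c1`, a terminal alkyne: C2 carries a single hydrogen, and C5 carries a benzene ring with fluorine on both positions meta to C5. C5 and C2 share a triple bond. The other reactant, `[BH:7]1OCCO1`, is a five-membered ring. Its boron atom, B7, stands between the two ring oxygens and carries H7, and the remaining two ring atoms are methylene carbons.

With the atoms labelled, the step as drawn is `Fc1cc(F)cc([C:5]#[CH:2])c1.C1CO[BH:7]O1>>Fc1cc(F)cc([C:5](=[CH2:2])[B:7]2OCCO2)c1`. Three bonds are at stake: C5-B7 forms, C2-H7 forms, and B7-H7 breaks. So boron ends on C5, the carbon that bears the ring, and H7 ends on C2, which then holds two hydrogens. H7 starts on B7 and has to reach C2, while B7 itself has to reach C5. The ring around B7 stays whole in the product, with both oxygens still on boron. The step drawn here, read from left to right, is a hydroboration of an alkyne by a free monomeric borane, boron and hydrogen adding to one side over four centres.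

A sceptic wants each of those three bonds checked by its atoms, and B7, C5, C2 and H7 are the four to watch. Distances and energies lie outside the drawing, and for those the calculation has to be asked. The level is B3LYP-D3(BJ)/def2-SVP in the gas phase, the energies are given in electronic energy and a barrier is counted from the complex of the two partners, unless something else is named. By bond order is meant the Wiberg bond order in the IAO basis.

How far does B7 stand from C5, and H7 from C2, where the stretch opens? At 2% of the stretch of the path in which the bonds change, the electronic energy at B3LYP-D3(BJ)/def2-SVP in the gas phase is 20.1 kcal/mol above the complex of the two partners, with C5-B7 at 2.39 Å (bond order 0.12), C2-H7 at 2.27 Å (0.00), B7-H7 at 1.20 Å (0.92).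

Now to the saddle point itself. Where does the transition state lie? The transition state comes at 50% of the stretch of the path in which the bonds change. What distances and bond orders do C5-B7, C2-H7 and B7-H7 show at that spot? At 50% of the stretch of the path in which the bonds change, the electronic energy at B3LYP-D3(BJ)/def2-SVP in the gas phase is 37.7 kcal/mol above the complex of the two partners, with C5-B7 at 1.78 Å (bond order 0.49), C2-H7 at 1.61 Å (0.21), B7-H7 at 1.28 Å (0.60). How high is that climb? The climb comes out as a barrier of 37.7 kcal/mol in electronic energy above the complex of the two partners at B3LYP-D3(BJ)/def2-SVP in the gas phase. Beside it stands a barrier of 39.1 kcal/mol in electronic energy above the complex of the two partners at ωB97M-V/def2-TZVP//B3LYP-D3(BJ)/def2-SVP in the gas phase. Measured by bond order, how far have the three bonds moved at the transition state? The three forming and breaking bonds have made 36% of their change in bond order at the transition state, on average: by that measure (under 40% early, over 60% late) it is early; where it lies on the way, in per cent of the stretch, is another measure. Along the path the bonds change in one stage.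

Past the saddle point, the atoms to check are again B7, H7, C2 and C5. Toward the close of the stretch, what is left of B7-H7, and what has become of C5-B7 and C2-H7? At 97% of the stretch of the path in which the bonds change, the electronic energy at B3LYP-D3(BJ)/def2-SVP in the gas phase is 3.7 kcal/mol below the complex of the two partners, with C5-B7 at 1.51 Å (bond order 0.89), C2-H7 at 1.11 Å (0.91), B7-H7 at 2.04 Å (0.03). At 97% of that stretch the path is not yet at its end: the energy there lies 41.4 kcal/mol above the minimum at the product end of the path. The step has a reaction energy of -45.1 kcal/mol in electronic energy between the minima at the two ends of the path at B3LYP-D3(BJ)/def2-SVP in the gas phase.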